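`[H]/[N:4]=[C:3](/C[CH2:2][CH:6]=O)OC`

C3 carries a methoxy group and a double bond to N4, and N4 bears one hydrogen. C3 has three neighbours as drawn: the methoxy oxygen, N4 and an unlabelled methylene carbon. From that methylene the chain runs on to the methylene C2, and C2 is bonded to C6, an aldehyde carbon with one hydrogen and a doubly bonded oxygen. The reactant is one open chain with no ring and no formal charge, the nitrogen at one end and the aldehyde oxygen at the other. The step as drawn: `[H]/[N:4]=[C:3](/C[CH2:2][CH:6]=O)OC>>CO[C:3]1([NH:4][CH:6]=O)C[CH2:2]1`. The class of this step gathers steps that start from one molecule, drawn from a public data set and recomputed alike, in each of which, as here, a carbon-carbon bond forms, a carbon-nitrogen bond forms, a carbon-carbon bond breaks and a carbon-nitrogen double bond becomes a single bond. Of a structure only the changing bonds, and which of them have an atom in common, decide on membership; 10 non-hydrogen atoms is the largest member's size.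

Now the labelled atoms, bond by bond. C2-C6 breaks, which takes the aldehyde carbon off the end of the chain. C6-N4 forms, which puts C6 on the nitrogen as a formyl group, and N4 now bears C3, C6 and a hydrogen. C2-C3 forms and closes a cyclopropane made of C3, C2 and the unlabelled methylene, with the methoxy group and N4 both on the ring carbon C3. C3-N4 drops to a single bond. At the saddle point the reacting atoms C2, C3, N4 and C6 form a ring of four atoms.

Both barriers are electronic energies in the gas phase, counted from the minimum at the reactant end of the path, on geometries from B3LYP-D3(BJ)/def2-SVP. Between M06-2X/def2-TZVP and ωB97M-V/def2-TZVP this step's barrier moves by +0.2 kcal/mol: from 69.4 kcal/mol to 69.6 kcal/mol. In its class, 101 steps computed alike, the same change comes to +0.7 kcal/mol in the median and to between -1.2 kcal/mol and +2.2 kcal/mol in eight of ten: this step lies inside that span. The class's median move, +0.7 kcal/mol, is smaller than the allowance, so it is the allowance that counts; for a next step computed alike expect the barrier at ωB97M-V/def2-TZVP within 1.9 kcal/mol of its barrier at M06-2X/def2-TZVP plus the class's median: the sum lay that near in eight of ten or more of the steps counted. Left as it stands, this step's 69.4 kcal/mol at M06-2X/def2-TZVP lies 0.2 kcal/mol from its barrier at ωB97M-V/def2-TZVP; the sum with the median, 70.1 kcal/mol, is 0.5 kcal/mol off, within the allowance; for this one step adding the median widens the miss. This step is one of the 101 steps counted.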